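How high is the barrier of this step, and which of its numbers do I quote?

Start with what is drawn: `CC(C)C[C:5]([C:2](C)=[O:10])=[C:8]=[O:3].C[CH:7]=[O:9]>>CC(C)C[C:5]1=[C:2](C)[O:10][C@@H:7](C)[O:9][C:8]1=[O:3]`. On the left, C5 carries the isobutyl group and stands between C2 and the ketene carbon C8. C2 bears a methyl group and the carbonyl oxygen O10, and C8 is double-bonded to O3. In acetaldehyde, C7 bears a methyl group and is double-bonded to O9. Two bonds form, O10-C7 and C8-O9. C7-O9 drops to a single bond, O10-C2 drops to a single bond, C5-C8 drops to a single bond, and C2-C5 rises to a double bond.

As drawn, from left to right, this step is a [4+2] cycloaddition of an alpha-oxoketene with a carbonyl compound to a 1,3-dioxin-4-one.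

The forecaster reasoned that the electrophilic ketene carbon C8 would pair well with the aldehyde oxygen O9. It reasoned that O10 would pair equally well with the electrophilic aldehyde carbon C7. The forecaster judged that the climb would cost only the distortion of the two partners. The forecaster reasoned that a ketene carbon-carbon double bond and an aldehyde pi bond would be traded for two carbon-oxygen single bonds. It expected the high-energy cumulated double bond to give a strong release of energy.

To answer your question, the level is ωB97M-V/def2-TZVP//B3LYP-D3(BJ)/def2-SVP in the gas phase and the energies are given in electronic energy, unless something else is named; a barrier is counted from the separated molecules. For the saddle point of this step, the calculation gives a 7.1 kcal/mol barrier in electronic energy above the separated molecules at ωB97M-V/def2-TZVP//B3LYP-D3(BJ)/def2-SVP in the gas phase. On the height of this climb, the blind forecast of 12.0 kcal/mol for the barrier in electronic energy above the separated molecules at ωB97M-V/def2-TZVP//B3LYP-D3(BJ)/def2-SVP in the gas phase was 4.9 kcal/mol too high.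

That is one correct number among several for the same saddle point, so let us walk through the kinds of energy. The next kind brings a 9.0 kcal/mol barrier in electronic energy with zero-point energy above the separated molecules at ωB97M-V/def2-TZVP//B3LYP-D3(BJ)/def2-SVP in the gas phase. Then comes an 8.1 kcal/mol barrier in enthalpy above the separated molecules at ωB97M-V/def2-TZVP//B3LYP-D3(BJ)/def2-SVP in the gas phase. The free energy brings a 23.0 kcal/mol barrier in free energy (harmonic, 1 atm) above the separated molecules at ωB97M-V/def2-TZVP//B3LYP-D3(BJ)/def2-SVP in the gas phase.

The treatment of low modes after Grimme places each vibration's entropy between that of a harmonic oscillator and that of a free rotor, closer to the rotor the softer the vibration, while zero-point energy and enthalpy stay harmonic. With that treatment the saddle point shows a 22.7 kcal/mol barrier in free energy (low modes after Grimme, 1 atm) above the separated molecules at ωB97M-V/def2-TZVP//B3LYP-D3(BJ)/def2-SVP in the gas phase.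

The standard state is the next choice. The harmonic treatment then gives a 21.1 kcal/mol barrier in free energy (harmonic, 1 M) above the separated molecules at ωB97M-V/def2-TZVP//B3LYP-D3(BJ)/def2-SVP in the gas phase. The Grimme treatment gives a 20.8 kcal/mol barrier in free energy (low modes after Grimme, 1 M) above the separated molecules at ωB97M-V/def2-TZVP//B3LYP-D3(BJ)/def2-SVP in the gas phase.

Now keep the geometries and change the level. Across the levels, the barrier in electronic energy above the separated molecules in the gas phase, always with the saddle point and the minima on both sides as optimised at B3LYP-D3(BJ)/def2-SVP, comes to 3.1 kcal/mol at B3LYP-D3(BJ)/def2-SVP, 8.8 kcal/mol at B3LYP/6-31G(d), 3.3 kcal/mol at PBE0-D3(BJ)/def2-SVP, 8.5 kcal/mol at ωB97X-D/6-311+G(d,p) and 7.1 kcal/mol at ωB97M-V/def2-TZVP. Each level can also be set beside the one that optimised the geometries. In the first case, set against B3LYP-D3(BJ)/def2-SVP, B3LYP/6-31G(d)//B3LYP-D3(BJ)/def2-SVP raises the barrier, counted from the separated molecules, by 5.6 kcal/mol, both in electronic energy in the gas phase. In the second, set against B3LYP-D3(BJ)/def2-SVP, PBE0-D3(BJ)/def2-SVP//B3LYP-D3(BJ)/def2-SVP moves the barrier, counted from the separated molecules, by 0.1 kcal/mol, which counts as about the same, both in electronic energy in the gas phase. In the third, set against B3LYP-D3(BJ)/def2-SVP, ωB97X-D/6-311+G(d,p)//B3LYP-D3(BJ)/def2-SVP raises the barrier, counted from the separated molecules, by 5.4 kcal/mol, both in electronic energy in the gas phase.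

That leaves the question of where the step leads. The path has a -26.7 kcal/mol reaction energy in electronic energy between the minima at the two ends of the path at ωB97M-V/def2-TZVP//B3LYP-D3(BJ)/def2-SVP in the gas phase. It also has a -27.0 kcal/mol reaction energy in electronic energy between the minima at the two ends of the path at B3LYP-D3(BJ)/def2-SVP in the gas phase. The step shows a -33.7 kcal/mol reaction energy in electronic energy between the separate, relaxed molecules of the two sides at ωB97M-V/def2-TZVP//B3LYP-D3(BJ)/def2-SVP in the gas phase. The blind forecast of -27.0 kcal/mol for the reaction energy in electronic energy between the separate, relaxed molecules of the two sides at ωB97M-V/def2-TZVP//B3LYP-D3(BJ)/def2-SVP in the gas phase was 6.7 kcal/mol too high.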